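`CN(C)C(=O)[CH:3]=[N+:8]=[N-:9].COC(=O)C[C:4]#[CH:6]`

The diazo carbon C3 carries one hydrogen and the dimethylamide group, and N8 and N9 run on from it in a line. In the other partner, the terminal alkyne carbon C6 carries a hydrogen, while the internal carbon C4 bears a methylene that leads on to the ester group. The reaction as drawn is `CN(C)C(=O)[CH:3]=[N+:8]=[N-:9].COC(=O)C[C:4]#[CH:6]>>COC(=O)C[C:4]1=[CH:6][N:9]=[N:8][C@@H:3]1C(=O)N(C)C`.

As drawn, from left to right, this step is a 1,3-dipolar cycloaddition of a diazo compound to an alkyne.

Two bonds form, C3-C4 and N9-C6. C3-N8 drops to a single bond, and C4-C6 drops from a triple to a double bond. The product holds a five-membered ring with C3 as its tetrahedral carbon, and the dimethylamide group stays on that carbon.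

The forecaster reasoned that the dimethylamide group would pull electron density out of C3 and would make the diazo unit a poorer partner for this alkyne. The forecaster thought the ester group one carbon removed from the triple bond would do little for it. The forecaster expected a barrier above that of an unsubstituted diazoalkane with an alkyne. For the energy of the whole step, the forecaster reasoned that trading the triple bond and the dipole for two new sigma bonds would release energy. It expected no extra gain from the new ring, because C3 would become tetrahedral. The forecaster expected an exothermic step.

For the energies that follow, unless the sentence names something else, read every energy as electronic energy at ωB97M-V/def2-TZVP on geometries from B3LYP-D3(BJ)/def2-SVP in the gas phase and every barrier as measured from the separated molecules. The calculation finds a 16.5 kcal/mol barrier at ωB97M-V/def2-TZVP//B3LYP-D3(BJ)/def2-SVP in the gas phase, in electronic energy, above the separated molecules. On the height of this saddle point, the blind forecast of 19.0 kcal/mol for the barrier in electronic energy above the separated molecules at ωB97M-V/def2-TZVP//B3LYP-D3(BJ)/def2-SVP in the gas phase proved 2.5 kcal/mol too high.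

The same saddle point can be quoted in other kinds of energy. Zero-point energy is the vibrational energy that a molecule keeps even in its lowest state. Including this term brings an 18.1 kcal/mol barrier at ωB97M-V/def2-TZVP//B3LYP-D3(BJ)/def2-SVP in the gas phase, in electronic energy with zero-point energy, above the separated molecules. The next kind of energy brings a 17.3 kcal/mol barrier at ωB97M-V/def2-TZVP//B3LYP-D3(BJ)/def2-SVP in the gas phase, in enthalpy, above the separated molecules. The step to free energy brings a 32.3 kcal/mol barrier at ωB97M-V/def2-TZVP//B3LYP-D3(BJ)/def2-SVP in the gas phase, in free energy (harmonic, 1 atm), above the separated molecules. A different treatment of the low modes gives a 32.8 kcal/mol barrier at ωB97M-V/def2-TZVP//B3LYP-D3(BJ)/def2-SVP in the gas phase, in free energy (low modes after Grimme, 1 atm), above the separated molecules. A change of standard state gives a 30.4 kcal/mol barrier at ωB97M-V/def2-TZVP//B3LYP-D3(BJ)/def2-SVP in the gas phase, in free energy (harmonic, 1 M), above the separated molecules, and with both changes the calculation has a 30.9 kcal/mol barrier at ωB97M-V/def2-TZVP//B3LYP-D3(BJ)/def2-SVP in the gas phase, in free energy (low modes after Grimme, 1 M), above the separated molecules.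

The count can also start elsewhere, at the minimum where the two partners already lie side by side. From this zero the calculation has a 22.8 kcal/mol barrier at ωB97M-V/def2-TZVP//B3LYP-D3(BJ)/def2-SVP in the gas phase, in electronic energy, above the complex of the two partners. The corresponding free-energy figure is a 24.9 kcal/mol barrier at ωB97M-V/def2-TZVP//B3LYP-D3(BJ)/def2-SVP in the gas phase, in free energy (harmonic, 1 atm), above the complex of the two partners. Counted from the complex of the two partners the barrier in electronic energy at B3LYP-D3(BJ)/def2-SVP in the gas phase is 9.9 kcal/mol higher than counted from the separated molecules. The depth of the complex is no sharp number here: in a double-zeta basis close partners borrow each other's basis functions, and that lowers both the complex and the transition state by a few kcal/mol against the separated molecules.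

Where does the step lead? The path ends with a -47.7 kcal/mol reaction energy at ωB97M-V/def2-TZVP//B3LYP-D3(BJ)/def2-SVP in the gas phase, in electronic energy, between the minima at the two ends of the path. The two sides show a -55.3 kcal/mol reaction energy at ωB97M-V/def2-TZVP//B3LYP-D3(BJ)/def2-SVP in the gas phase, in electronic energy, between the separate, relaxed molecules of the two sides. The blind forecast of -40.0 kcal/mol for the reaction energy in electronic energy between the separate, relaxed molecules of the two sides at ωB97M-V/def2-TZVP//B3LYP-D3(BJ)/def2-SVP in the gas phase proved 15.3 kcal/mol too high.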